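`CC(C)(CC#N)[S:3]C.C[C:7](=[O:1])[O:2][OH:6]`

S3 carries a methyl group and a tertiary carbon, and that carbon bears two methyl groups and a cyanomethyl arm. The other molecule offers O6, which holds H6 and is joined to O2. O2 sits on C7, and C7 also bears the carbonyl oxygen O1 and a methyl group.

What does the drawing commit to? The step is `CC(C)(CC#N)[S:3]C.C[C:7](=[O:1])[O:2][OH:6]>>CC(C)(CC#N)[S@@:3](C)=[O:6].C[C:7]([OH:1])=[O:2]`. The step drawn here, read from left to right, is an oxidation of a sulfide or thiophene at sulfur by a peracid. The barrier is computed for the neutral sulfide and the neutral peracid in the gas phase, so it gives no rate, and this step alone does not show how a sulfide compares with its sulfoxide. The two sides fix what must change: S3-O6 forms, H6-O1 forms, O6-H6 breaks and O6-O2 breaks.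

What could one say before any calculation? The forecaster pictured sulfur attacking O6 through its lone pairs along the axis of the weak oxygen-oxygen bond. It reasoned that a cyclic arrangement would keep charge separation modest. The forecaster expected the tertiary carbon to make sulfur a good nucleophile and also to impede its approach slightly. It thought the cyano group would mildly lower that nucleophilicity. The forecaster concluded that the barrier would sit somewhat above that of a small dialkyl sulfide. It reasoned that a weak oxygen-oxygen single bond would give way to a strong, polarized sulfur-oxygen bond. It expected the step to be strongly exothermic on that account.

Before a number can mean anything, its terms must be fixed: unless the sentence names something else, read every energy as electronic energy at ωB97M-V/def2-TZVP on geometries from B3LYP-D3(BJ)/def2-SVP in the gas phase and every barrier as measured from the separated molecules. How high, then, is the saddle point? The calculation gives a barrier that comes to 15.2 kcal/mol above the separated molecules, in electronic energy at ωB97M-V/def2-TZVP//B3LYP-D3(BJ)/def2-SVP in the gas phase. The blind forecast of 14.0 kcal/mol for the barrier in electronic energy above the separated molecules at ωB97M-V/def2-TZVP//B3LYP-D3(BJ)/def2-SVP in the gas phase proved 1.2 kcal/mol too low, which counts as a hit.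

Is that the only barrier worth quoting? What happens once zero-point energy enters? One then has a barrier that comes to 15.2 kcal/mol above the separated molecules, in electronic energy with zero-point energy at ωB97M-V/def2-TZVP//B3LYP-D3(BJ)/def2-SVP in the gas phase. And what of the enthalpy? Here the count comes to a barrier that comes to 15.3 kcal/mol above the separated molecules, in enthalpy at ωB97M-V/def2-TZVP//B3LYP-D3(BJ)/def2-SVP in the gas phase.

The free energy of activation is the difference in Gibbs free energy between the transition state and the starting molecules. It comes in four versions. The first brings a barrier that comes to 26.7 kcal/mol above the separated molecules, in free energy (harmonic, 1 atm) at ωB97M-V/def2-TZVP//B3LYP-D3(BJ)/def2-SVP in the gas phase. A second brings a barrier that comes to 28.0 kcal/mol above the separated molecules, in free energy (low modes after Grimme, 1 atm) at ωB97M-V/def2-TZVP//B3LYP-D3(BJ)/def2-SVP in the gas phase. A third brings a barrier that comes to 24.8 kcal/mol above the separated molecules, in free energy (harmonic, 1 M) at ωB97M-V/def2-TZVP//B3LYP-D3(BJ)/def2-SVP in the gas phase. The fourth brings a barrier that comes to 26.1 kcal/mol above the separated molecules, in free energy (low modes after Grimme, 1 M) at ωB97M-V/def2-TZVP//B3LYP-D3(BJ)/def2-SVP in the gas phase.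

One question is still open: counted from where? Two partners can start apart or as the complex that they form. The alternative count gives a barrier that comes to 21.6 kcal/mol above the complex of the two partners, in electronic energy at ωB97M-V/def2-TZVP//B3LYP-D3(BJ)/def2-SVP in the gas phase. In free energy the same start brings a barrier that comes to 22.0 kcal/mol above the complex of the two partners, in free energy (harmonic, 1 M) at ωB97M-V/def2-TZVP//B3LYP-D3(BJ)/def2-SVP in the gas phase.

How far apart do the two zeros lie? Counted from the complex of the two partners the barrier in electronic energy at B3LYP-D3(BJ)/def2-SVP in the gas phase is 10.9 kcal/mol higher than counted from the separated molecules. Keep basis-set superposition in mind: with a double-zeta basis, partners that sit close use each other's basis functions, so the complex and the saddle point both come out a few kcal/mol too low relative to the separated molecules.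

Where does the step lead? The path yields a -51.5 kcal/mol reaction energy between the minima at the two ends of the path, in electronic energy at ωB97M-V/def2-TZVP//B3LYP-D3(BJ)/def2-SVP in the gas phase. The geometry calculation yields a -42.0 kcal/mol reaction energy between the minima at the two ends of the path, in electronic energy at B3LYP-D3(BJ)/def2-SVP in the gas phase. The free molecules show a -44.3 kcal/mol reaction energy between the separate, relaxed molecules of the two sides, in electronic energy at ωB97M-V/def2-TZVP//B3LYP-D3(BJ)/def2-SVP in the gas phase. The blind forecast of -60.0 kcal/mol for the reaction energy in electronic energy between the separate, relaxed molecules of the two sides at ωB97M-V/def2-TZVP//B3LYP-D3(BJ)/def2-SVP in the gas phase proved 15.7 kcal/mol too low.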